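In `Cl[C:8]#[N+:2][O-:4].O=C1C=C(Cl)C(=O)[CH:3]=[CH:1]1>>O=C1C=C(Cl)C(=O)[C@H:3]2[O:4][N:2]=[C:8](Cl)[C@@H:1]12`, a chlorine atom sits on the nitrile carbon C8, and each of the alkene carbons C1 and C3 bears one hydrogen and stands next to a ring carbonyl carbon. The step drawn here, read from left to right, is a 1,3-dipolar cycloaddition of a nitrile oxide to an alkene. The nitrile oxide `[O-:4][N+:2]#[C:8]Cl` has C8 triply bonded to N2; N2 carries a formal positive charge and is bonded to O4, which carries a formal negative charge. The alkene `O=C1[CH:1]=[CH:3]C(=O)C(Cl)=C1` is a chlorobenzoquinone: a six-membered ring with two carbonyl groups at opposite ring positions and two ring double bonds. One of these double bonds has the chlorine on one of its carbons; the other, between C1 and C3, bears only hydrogens and is the one that reacts. The carbonyl carbon next to C3 is also bonded to the chlorine-bearing carbon, whereas the carbonyl carbon next to C1 is bonded to a ring carbon that bears hydrogen. Two bonds form: C8-C1 joins the nitrile carbon to one alkene carbon, and O4-C3 joins the oxygen to the other. C1-C3 drops to a single bond, and C8-N2, a triple bond in the reactant, is drawn as a double bond in the product. At the saddle point the reacting atoms C8, N2, O4, C3 and C1 form a ring of five atoms. The product `O=C1C=C(Cl)C(=O)[C@H:3]2[O:4][N:2]=[C:8](Cl)[C@@H:1]12` has a new five-membered ring of three carbons, one nitrogen and one oxygen, fused to the six-membered ring along C1-C3. C8 there bears the chlorine, N2 and O4 carry no formal charge, and C1 and C3 each bear one hydrogen and are drawn as stereocentres. The geometries come from B3LYP-D3(BJ)/def2-SVP; the barriers, electronic energies in the gas phase, count from the complex of the two partners. From the separated molecules this step's barrier at B3LYP-D3(BJ)/def2-SVP reads 1.0 kcal/mol; they first bind to a complex 7.9 kcal/mol below them, and from that complex the barriers here are counted. Keep basis-set superposition in mind: with a double-zeta basis, partners that sit close use each other's basis functions, so the complex and the saddle point both come out a few kcal/mol too low relative to the separated molecules. From B3LYP-D3(BJ)/def2-SVP to ωB97M-V/def2-TZVP this step's barrier goes from 8.9 kcal/mol to 12.0 kcal/mol: by +3.1 kcal/mol. Eight of ten of the 1,474 steps of its class computed alike show a move between +1.7 kcal/mol and +3.5 kcal/mol, with a median of +2.7 kcal/mol: this step lies inside that span. What to allow for on a next step of this class computed alike: 1.0 kcal/mol around the barrier at B3LYP-D3(BJ)/def2-SVP with the class's median added, as in eight of ten or more of these steps. On this step itself 8.9 kcal/mol with the median added gives 11.6 kcal/mol, 0.4 kcal/mol from the 12.0 kcal/mol at ωB97M-V/def2-TZVP: within that allowance; taken as it is, the barrier at B3LYP-D3(BJ)/def2-SVP misses that at ωB97M-V/def2-TZVP by 3.1 kcal/mol; this step is one of the 1,474 steps counted.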